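`C[C:1](C)=[N:8]/[CH:4]=[CH:2]/N`

Note to self, start from the drawing. Two methyl groups sit on C1, an amino group and one hydrogen on C2, one hydrogen on C4, and N8 bears no hydrogen: `C[C:1](C)=[N:8]/[CH:4]=[CH:2]/N>>C[C:1]1(C)[N:8]=[CH:4][CH:2]1N`. A carbon-carbon bond forms, a carbon-nitrogen single bond becomes a double bond, a carbon-carbon double bond becomes a single bond and a carbon-nitrogen double bond becomes a single bond: this step and the other members of its class, steps that start from one molecule, taken from a public data set and computed anew, share this pattern of bonds. The class takes in which changing bonds share an atom and leaves out all else in a structure; in size the members go up to 10 non-hydrogen atoms. The reactant is an open, neutral chain with the reacting atoms strung C1, N8, C4, C2. It has two double bonds as drawn, one between C1 and N8, one between C4 and C2, linked through the single bond C4-N8. C1 and C2 are the two ends of that stretch, with the methyl groups on one end and the amino group on the other, and they share no bond in the reactant. Here C1-C2 forms and joins those ends. C4-C2 drops to a single bond, C4-N8 rises to a double bond, and C1-N8 drops to a single bond. At the saddle point the reacting atoms form a ring of four atoms. The product is an isomer of the reactant with a four-membered ring, whose one double bond runs from carbon to nitrogen. C1 now bears four single bonds, two of them to the methyl groups; C2 bears the amino group and one hydrogen beside its two ring bonds, which gives it four different substituents; C4 bears one hydrogen and the double bond to N8. Counted from the minimum at the reactant end of the path: electronic energies, gas phase, geometries from B3LYP-D3(BJ)/def2-SVP throughout. At B3LYP-D3(BJ)/def2-SVP this step's barrier is 37.5 kcal/mol, at ωB97M-V/def2-TZVP 35.8 kcal/mol: a move by -1.7 kcal/mol. Of its class 289 steps are computed alike: for them that move has a median of -0.8 kcal/mol, and eight of ten lie between -3.4 kcal/mol and +0.7 kcal/mol: this step lies inside that span. The class's median move, -0.8 kcal/mol, is smaller than the allowance, so it is the allowance that counts; take the barrier at B3LYP-D3(BJ)/def2-SVP of a next step computed alike and add the median of its class; the barrier at ωB97M-V/def2-TZVP should lie within 2.6 kcal/mol of that: in the class itself that held for eight of ten or more of the steps. Taken as it is, this step's barrier at B3LYP-D3(BJ)/def2-SVP misses the one at ωB97M-V/def2-TZVP by 1.7 kcal/mol; with the median added it reads 36.7 kcal/mol and misses by 0.9 kcal/mol: within the allowance. The 289 steps counted include this step.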